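`C/[N:9]=[C:4](\c1ccc(C(F)(F)F)cc1)[O:1][C:8](C)=O`

C4 of `C/[N:9]=[C:4](/[O:1][C:8](C)=O)c1ccc(C(F)(F)F)cc1` carries a phenyl ring with a trifluoromethyl group, a double bond to N9 and a single bond to O1. N9 bears a methyl group, and O1 bears the acetyl group, whose carbonyl carbon is C8. In `C[C:8](=O)[N:9](C)[C:4](=[O:1])c1ccc(C(F)(F)F)cc1` the acetyl group is bonded to N9, and C4 is a carbonyl carbon. N9-C8 forms and O1-C8 breaks. C4-O1 rises to a double bond, and C4-N9 drops to a single bond.

How hard should this shift be? The forecaster pictured the lone pair of N9 adding to C8 with O1-C8 stretching in the same motion. The forecaster reasoned that a tight cyclic shift would be costly with no proton shuttle to stabilise the tetrahedral character developing at C8. The forecaster thought the aryl group would weaken N9 as a nucleophile, and it thought the same group would make C4 readier to give up its double bond to nitrogen. The forecaster judged that C8 would be reasonably electrophilic.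

And the energy of the whole step? The forecaster reasoned that the carbon-oxygen double bond gained would outweigh the carbon-nitrogen double bond lost. It expected a product with two carbonyl groups on one nitrogen to lie clearly downhill.

How high is the climb in the calculation? From here on, energies are given in electronic energy at ωB97M-V/def2-TZVP//B3LYP-D3(BJ)/def2-SVP in the gas phase, unless something else is named, and a barrier is counted from the reactant at its lowest located minimum. The calculation gives the step a 20.3 kcal/mol barrier in electronic energy above the reactant at its lowest located minimum at ωB97M-V/def2-TZVP//B3LYP-D3(BJ)/def2-SVP in the gas phase. The blind forecast of 32.0 kcal/mol for the barrier in electronic energy above the reactant at its lowest located minimum at ωB97M-V/def2-TZVP//B3LYP-D3(BJ)/def2-SVP in the gas phase was 11.7 kcal/mol too high.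

What happens as the kind of energy changes? The vibrational zero point brings a 19.7 kcal/mol barrier in electronic energy with zero-point energy above the reactant at its lowest located minimum at ωB97M-V/def2-TZVP//B3LYP-D3(BJ)/def2-SVP in the gas phase. Going from electronic energy to enthalpy at B3LYP-D3(BJ)/def2-SVP in the gas phase moves the barrier, counted from the reactant at its lowest located minimum, by 1.0 kcal/mol, which counts as about the same.

The free energy of activation is the difference in free energy between the transition state and the reactant, the quantity that governs the rate. For this quantity the calculation reports a 21.3 kcal/mol barrier in free energy (harmonic, 1 atm) above the reactant at its lowest located minimum at ωB97M-V/def2-TZVP//B3LYP-D3(BJ)/def2-SVP in the gas phase. A separate treatment of the soft vibrations yields a 20.5 kcal/mol barrier in free energy (low modes after Grimme, 1 atm) above the reactant at its lowest located minimum at ωB97M-V/def2-TZVP//B3LYP-D3(BJ)/def2-SVP in the gas phase. The last choice is the standard state, and here the calculation has a 21.3 kcal/mol barrier in free energy (harmonic, 1 M) above the reactant at its lowest located minimum at ωB97M-V/def2-TZVP//B3LYP-D3(BJ)/def2-SVP in the gas phase beside a 20.5 kcal/mol barrier in free energy (low modes after Grimme, 1 M) above the reactant at its lowest located minimum at ωB97M-V/def2-TZVP//B3LYP-D3(BJ)/def2-SVP in the gas phase.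

Where does the count begin? Every figure so far shares one zero. Counting from a second zero, on the path itself, yields a 17.0 kcal/mol barrier in electronic energy above the minimum at the reactant end of the path at ωB97M-V/def2-TZVP//B3LYP-D3(BJ)/def2-SVP in the gas phase.

What separates the two ends of the step? Set side by side, reactant and product show a reaction energy in electronic energy between the separate, relaxed molecules of the two sides at ωB97M-V/def2-TZVP//B3LYP-D3(BJ)/def2-SVP in the gas phase that comes to -15.6 kcal/mol. The blind forecast of -14.0 kcal/mol for the reaction energy in electronic energy between the separate, relaxed molecules of the two sides at ωB97M-V/def2-TZVP//B3LYP-D3(BJ)/def2-SVP in the gas phase was 1.6 kcal/mol too high, which counts as a hit.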